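Let us start with the molecule on the board, `C/[CH:4]=[CH:3]/[CH2:8][O:6]/[CH:2]=[CH:1]/c1ccc(O)cc1`. C1 carries the para-hydroxyphenyl ring and one hydrogen, and it is doubly bonded to C2. C2 is bonded to O6, the ether oxygen. O6 is bonded to the methylene carbon C8, C8 is joined to C3, and C3 is doubly bonded to C4. C4 carries the methyl group. Both double bonds are drawn trans.

Now we draw the change: `C/[CH:4]=[CH:3]/[CH2:8][O:6]/[CH:2]=[CH:1]/c1ccc(O)cc1>>C[C@H:4]([CH:3]=[CH2:8])[C@H:1](c1ccc(O)cc1)[CH:2]=[O:6]`. C1-C4 forms and O6-C8 breaks. C2-O6 rises to a double bond and C8-C3 rises to a double bond, while C1-C2 drops to a single bond and C3-C4 drops to a single bond. The drawn product has an aldehyde group at C2 and a vinyl group on C4, and C1 and C4 are both stereocentres in it.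

The atoms C1, C2, O6, C8, C3 and C4 are the reacting atoms, and at the transition state they form a ring of six atoms. Both paths make and break the same bonds; what separates them is the shape of that ring. At the saddle point these six atoms lie roughly as in the chair form of cyclohexane on one path and as in the boat form on the other, and we name the paths accordingly. The chair path ends in `[CH2:8]=[CH:3][C@@H:4](C)[C@@H:1]([CH:2]=[O:6])c1ccc(O)cc1` and the boat path ends in `[CH2:8]=[CH:3][C@H:4](C)[C@@H:1]([CH:2]=[O:6])c1ccc(O)cc1`. We see the same configuration drawn at C1 in the two products and the opposite configuration drawn at C4.

What would we say from the structures alone? The forecaster reasoned that the chair would place the methyl group and the aryl group in pseudo-equatorial sites. It expected that the boat would push the two ends of the array toward each other. Eclipsing should also appear along the forming C1-C4 bond and across the breaking O6-C8 bond. The aryl group should stay coplanar with its double bond in either shape, and the forecaster reasoned that it would not tell the paths apart. The forecaster expected that the chair path would have the lower barrier, and it guessed a figure for the gap.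

The setting, unless another is named: electronic energy, ωB97M-V/def2-TZVP//B3LYP-D3(BJ)/def2-SVP, the gas phase, with a barrier measured from the reactant at its lowest located minimum. On the two barriers, the blind forecast that the chair path would have the lower barrier holds: the barrier in electronic energy above the reactant at its lowest located minimum at ωB97M-V/def2-TZVP//B3LYP-D3(BJ)/def2-SVP in the gas phase on the chair path, 29.9 kcal/mol, is lower than that on the boat path, 33.9 kcal/mol. The blind forecast of 4.0 kcal/mol for the gap by which the chair path would lie below the other, both barriers taken in electronic energy above the reactant at its lowest located minimum at ωB97M-V/def2-TZVP//B3LYP-D3(BJ)/def2-SVP in the gas phase, came out exactly right, which counts as a hit.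

We write the pair as one number: in the calculation, the barrier in electronic energy above the reactant at its lowest located minimum at ωB97M-V/def2-TZVP//B3LYP-D3(BJ)/def2-SVP in the gas phase of the chair path lies 4.0 kcal/mol below that of the boat path. The chair path is favoured over the boat path, of the paths computed. And what of the two products? The reaction energy in electronic energy between the reactant and the product, each at its lowest located minimum at ωB97M-V/def2-TZVP//B3LYP-D3(BJ)/def2-SVP in the gas phase on the boat path, -14.9 kcal/mol, and that on the chair path, -14.8 kcal/mol, are about the same. Then there is the second set of barriers for the pair, and the barrier in electronic energy above the reactant at its lowest located minimum at B3LYP-D3(BJ)/def2-SVP in the gas phase on the chair path, 24.1 kcal/mol, is lower than that on the boat path, 26.6 kcal/mol.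

Now we go to the saddle points themselves and keep the two of them on the board side by side. The two bonds to watch are the forming C1-C4 and the breaking O6-C8. Set next to each other in the optimised structures, C1-C4 at the boat transition state, 2.54 Å, is longer than that bond at the chair transition state, 2.45 Å, and O6-C8 at the boat transition state, 2.10 Å, is longer than that bond at the chair transition state, 2.03 Å.

We need one definition here: by bond order is meant the Wiberg bond order in the IAO basis, at B3LYP-D3(BJ)/def2-SVP. Taking the chair structure and then the boat structure, at the chair transition state, C1-C4 is less advanced than O6-C8, and at the boat transition state, C1-C4 is less advanced than O6-C8. As for the place of the saddle point along each path, the transition state is central in both paths. Comparing the two shares of change, the two paths are about the same in the share of its change in bond order that C1-C4 has made and the share of its change in bond order that O6-C8 has made, all at the transition state.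

And how does the C1-C4 distance at the transition state go along with the barrier in this pair?

In this pair the lower barrier in electronic energy above the reactant at its lowest located minimum at ωB97M-V/def2-TZVP//B3LYP-D3(BJ)/def2-SVP in the gas phase goes with the shorter C1-C4 distance at the transition state.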